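`c1cc([C:8]2=[CH:3][CH:6]=[CH:4][CH2:1][S:2]2)co1`

One group is swapped between these two rings, and it sits on C8: the 3-furyl member is `[CH:6]1=[CH:4][CH2:1][S:2][C:8](c2ccoc2)=[CH:3]1` and the methoxycarbonyl member is `COC(=O)[C:8]1=[CH:3][CH:6]=[CH:4][CH2:1][S:2]1`. The 3-furyl group joins C8 through a ring carbon of the furan, and the methoxycarbonyl group joins it through its carbonyl carbon. The rest of the six-membered ring is identical in the two: going round from C8 come S2, the methylene carbon C1, then C4, C6 and C3.

With labels on the reacting atoms, the 3-furyl case reads `c1cc([C:8]2=[CH:3][CH:6]=[CH:4][CH2:1][S:2]2)co1>>c1cc([C:8](=[S:2])/[CH:3]=[CH:6]\[CH:4]=[CH2:1])co1` and the methoxycarbonyl case reads `COC(=O)[C:8]1=[CH:3][CH:6]=[CH:4][CH2:1][S:2]1>>COC(=O)[C:8](/[CH:3]=[CH:6]\[CH:4]=[CH2:1])=[S:2]`. I look for the bond that goes, and it is S2-C1, which breaks and opens the ring. Around the ring the drawing then reshuffles. S2-C8 rises to a double bond, and so do C1-C4 and C6-C3. C4-C6 and C3-C8 each drop to a single bond. C1 ends up as the methylene end of an open chain.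

Now to where the swap sits. The group is on neither end of the breaking bond. C8 is bonded to S2, so the group stands one atom away from that bond, on a carbon that ends up doubly bonded to sulfur.

What does the swap do to the barrier? And where does each ring opening end? Unless something else is named, an energy here is an electronic energy at ωB97M-V/def2-TZVP on geometries from B3LYP-D3(BJ)/def2-SVP in the gas phase and a barrier is counted from the reactant at its lowest located minimum. In the calculation, going from the methoxycarbonyl member to the 3-furyl member lowers the barrier in electronic energy above the reactant at its lowest located minimum at ωB97M-V/def2-TZVP//B3LYP-D3(BJ)/def2-SVP in the gas phase by 2.8 kcal/mol, from 35.8 kcal/mol to 33.0 kcal/mol.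

Next, the transition state of each member, and the bond to ask about is the breaking one. By bond order is meant the Wiberg bond order in the IAO basis, at B3LYP-D3(BJ)/def2-SVP. How far has S2-C1 gone by the top of the climb? Side by side, the share of its change in bond order that S2-C1 has made at the transition state of the methoxycarbonyl member, 77%, and that at the transition state of the 3-furyl member, 76%, are about the same. As for where the saddle point stands along the path, the transition state is late in both members.

Then the end of the step, the open chains `[CH2:1]=[CH:4]/[CH:6]=[CH:3]\[C:8](=[S:2])c1ccoc1` and `[CH2:1]=[CH:4]/[CH:6]=[CH:3]\[C:8](=[S:2])C(=O)OC`, each with sulfur now doubly bonded to C8. For these two ring openings, the reaction energy in electronic energy between the reactant and the product, each at its lowest located minimum at ωB97M-V/def2-TZVP//B3LYP-D3(BJ)/def2-SVP in the gas phase for the 3-furyl member, 20.1 kcal/mol, is lower than that for the methoxycarbonyl member, 25.3 kcal/mol.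

Back at the barrier, the barrier in electronic energy above the reactant at its lowest located minimum at B3LYP-D3(BJ)/def2-SVP in the gas phase for the 3-furyl member, 25.7 kcal/mol, is lower than that for the methoxycarbonyl member, 28.5 kcal/mol.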